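Student: How high is the barrier when the vinyl group of `C=[CH:3][NH:6][CH:1]=[O:4]` shifts from nitrogen to oxygen, and what does the saddle point look like?

Tutor: Let us begin where a forecaster began who saw only the drawn structures and no number. The forecaster pictured the step as a shift of the vinyl carbon C3 from N6 to O4 over the formamide unit. It reasoned that the four reacting atoms would have to close a small ring, and that such a ring should make any shift of a carbon atom costly. The forecaster thought that a saturated migrating carbon would fare worst. It argued that C3 should do somewhat better, since the lone pair on O4 could attack C3 by way of the vinyl double bond. The forecaster expected C3 to become partly tetrahedral and the terminal carbon to take up some negative charge. It reasoned that N6 and O4 would both stay bound to C3 more tightly than in a shift of an alkyl group. The forecaster thought that a plain vinyl group would stabilise the charge poorly, and that the ring would force a narrow angle at C1. The barrier it guessed was one that should remain high, though below what it expected for a saturated carbon.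

On the geometry the forecaster pictured C3 as a bridge between the two heteroatoms. It reasoned that the bite of the unit made of N6, C1 and O4 should keep both distances in one range. The forecaster expected both bonds to be stretched about equally beyond ordinary single bonds, with the bond to nitrogen a little longer than the bond to oxygen. It therefore guessed a central transition state.

Before the calculation, here is what anyone can read off the drawings. With labels the reaction is `C=[CH:3][NH:6][CH:1]=[O:4]>>[H]/[N:6]=[CH:1]/[O:4][CH:3]=C`. In the reactant C3 is bonded to N6; in the product `[H]/[N:6]=[CH:1]/[O:4][CH:3]=C` it is bonded to O4. C3-O4 forms and N6-C3 breaks. N6-C1 rises to a double bond, and C1-O4 drops to a single bond. At the transition state C3, N6, C1 and O4 make up a ring of four atoms.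

The saddle point and the energies are the RGD1 data set's: electronic energies at B3LYP-D3/TZVP in the gas phase, each side as the set optimised it. The set assigned the saddle point to this reaction with a trained classifier and reports no path followed from it at a DFT level. Bond orders (Wiberg, IAO basis) and IAO charges are ours, at B3LYP-D3(BJ)/def2-SVP on the set's geometries.

Take the new bond to oxygen. The optimised saddle point has C3-O4 measuring 1.82 Å at the transition state. For this distance, the forecast of 1.80 Å for C3-O4 is 0.02 Å shorter than the calculated value and counts as a hit. Next comes the bond to nitrogen, and the same structure shows N6-C3 measuring 1.90 Å. The forecast of 1.85 Å for N6-C3 is 0.05 Å shorter than the calculated value and counts as a hit.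

Lengths are one measure; bond orders are another. At C3 we find C3-O4 with a bond order of 0.50 and N6-C3 with a bond order of 0.49. The two bonds at C1 that only change their order appear as N6-C1 with a bond order of 1.60 and C1-O4 with a bond order of 1.36. Expressed as shares of the whole change, C3-O4 stands at 50% of its change in bond order, and N6-C3 stands at 56% of its change in bond order. Then the mean: on average the two forming and breaking bonds stand at 53% of their change in bond order. The analysis also yields a synchronicity of 0.94 at the transition state. As to where the saddle point stands between the two sides, the blind forecast that the transition state would be central holds: the saddle point is central.

Now the energies that you asked about. The product side comes with a reaction energy of 23.3 kcal/mol. For the way back there is a reverse barrier above the product that comes to 44.6 kcal/mol. In the forward direction the calculation finds a barrier of 67.9 kcal/mol above the reactant. Set against that height, the blind forecast of 62.0 kcal/mol for the barrier lies 5.9 kcal/mol under the calculated value.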